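`c1cc([C@@H:4]2[CH:2]=[CH:7][CH2:3][N:6]=[N:8]2)co1>>c1cc(/[CH:4]=[CH:2]\[CH:7]=[CH2:3])co1.[N:8]#[N:6]`

`CC(=O)c1ccc([C@H:4]2[CH:2]=[CH:7][CH2:3][N:6]=[N:8]2)cc1>>CC(=O)c1ccc(/[CH:4]=[CH:2]\[CH:7]=[CH2:3])cc1.[N:6]#[N:8]`

One class holds both reactions shown: taken from left to right as drawn, either one is a retro-Diels-Alder loss of dinitrogen from a 3,6-dihydropyridazine to a diene.

The 3-furyl member and the 4-acetylphenyl member differ in one group on C4: a 3-furyl ring in the 3-furyl member, a 4-acetylphenyl ring in the 4-acetylphenyl member. The left-hand side of each reaction is one molecule, a six-membered ring of four carbon atoms and two nitrogen atoms. The ring runs through C4, C2, C7, C3, N6 and N8, and N8 closes it onto C4. The right-hand side of each reaction holds two molecules: an open-chain diene with C4, C2, C7 and C3 in a row, and dinitrogen, made up of N6 and N8. Two bonds break, C4-N8 and C3-N6. C4-C2 rises to a double bond, and C7-C3 rises to a double bond. C2-C7 drops to a single bond. N6-N8 rises to a triple bond. The changed group sits directly on C4 on both sides, an atom whose bonds change. On the left-hand side, C4 carries it beside N8 and C2; on the right-hand side, C4 carries it at one end of the diene, bonded to C2. In the 3-furyl member, the ring oxygen stands two ring bonds from the carbon attached to C4. In the 4-acetylphenyl member, the acetyl group stands on the benzene ring opposite the carbon attached to C4.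

The four numbers rest on the structures optimised at B3LYP-D3(BJ)/def2-SVP, on which the harmonic frequencies are computed at the same level; lower means further towards the negative; at 1.0 kcal/mol or less apart, two reaction energies are too close to call; right-hand side less left-hand side, taken between the separate, relaxed molecules of the two sides: that is either member's reaction energy; what is compared throughout is the reaction energy at B3LYP-D3(BJ)/def2-SVP in the gas phase; the conditions behind a free energy are an ideal gas at 1 atm for each molecule, and 298.15 K; two product molecules have more free motion than the one reactant had, and only the free energy counts that gain of entropy.

The 3-furyl member's reaction energy in electronic energy amounts to -36.5 kcal/mol, the 4-acetylphenyl member's to -35.1 kcal/mol; the two differ by 1.4 kcal/mol, with the 3-furyl member the lower.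

For the reaction energy in free energy the calculation returns -51.3 kcal/mol for the 3-furyl member and -49.9 kcal/mol for the 4-acetylphenyl member; the 3-furyl member's reaction energy is the lower of the two, by 1.4 kcal/mol.

Subtracting the 3-furyl member's reaction energy from the 4-acetylphenyl member's gives the energy of a formal exchange: the 4-acetylphenyl member's reaction forwards, the 3-furyl member's backwards.

The shifts from electronic energy to free energy are -14.8 kcal/mol (the 3-furyl member) and -14.8 kcal/mol (the 4-acetylphenyl member): the difference stays at +1.4 kcal/mol, the same to the tenth.

Within the class (315 counted pairs from 253 reactions), this change of the kind of energy shifts a reaction energy by 14.8 kcal/mol and the difference within a pair by 0.4 kcal/mol, median sizes; in eight pairs out of ten the difference changes by at most 0.8 kcal/mol; of 240 pairs with a lower member in electronic energy, that member is still the lower in free energy in 216, the other one in none, and the call is too close in 24; that count includes this pair.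

If a further pair from the class is to be judged, estimate the difference in free energy by the one in electronic energy; eight times out of ten the two lie within 0.8 kcal/mol; of the 240 ranked pairs the ranking survives in 216; single reaction energies are shifted at least twice as much, 14.8 kcal/mol against 0.4 kcal/mol in the median; whether the harmonic treatment is right in itself, these counts do not say.

The rule holds exactly here: the difference is the same to the tenth at both settings; in electronic energy as in free energy, the lower reaction energy belongs to the 3-furyl member.

How often such an estimate holds was counted on some computed cases of the class; for further cases it may hold less often.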